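Start at the reactant end of the path, with every bond as it is drawn on the left of this scheme: `O=C(C[C:7](CC(=O)C(F)(F)F)=[O+:2][O-:8])C(F)(F)F.FC(F)C[OH:4]>>O=C(C[C:7](CC(=O)C(F)(F)F)([O:2][OH:8])[O:4]CC(F)F)C(F)(F)F`. The step drawn here, read from left to right, is an addition of the O-H bond of a single water or alcohol molecule across a carbonyl oxide, computed in the gas phase.

You have two molecules in front of you. In the larger one, `O=C(C[C:7](CC(=O)C(F)(F)F)=[O+:2][O-:8])C(F)(F)F`, C7 sits in the middle and carries two identical arms: each runs through a methylene group to a ketone carbonyl with a trifluoromethyl group on it. C7 is double-bonded to O2, and O2 is joined to O8. The drawing puts a formal positive charge on O2 and a formal negative charge on O8. The smaller molecule, `[OH:4]CC(F)F`, is the alcohol: O4 holds H4 and a methylene group, and that methylene group is joined to a carbon with two fluorines.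

Now compare the two sides of the scheme, atom by atom. Two bonds form, C7-O4 and O8-H4. One bond breaks, O4-H4. C7-O2 drops to a single bond. On the right, C7 carries its two arms, O2 and O4, and the former H4 sits on O8 at the end of a chain of two oxygens.

You need two conventions for what comes next. Throughout, energies are given in electronic energy at B3LYP-D3(BJ)/def2-SVP in the gas phase and a barrier is counted from the complex of the two partners, unless something else is named. In the same way, by bond order is meant the Wiberg bond order in the IAO basis, by charge the IAO charge.

Now keep your eye on C7-O4, O8-H4 and O4-H4. In the calculation, the point at 25% of the stretch of the path in which the bonds change has an electronic energy at B3LYP-D3(BJ)/def2-SVP in the gas phase of 10.4 kcal/mol above the complex of the two partners, with 2.08 Å for C7-O4 (bond order 0.25), 1.55 Å for O8-H4 (0.21), 1.03 Å for O4-H4 (0.66).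

Where does the transition state lie? The transition state lies at 36% of the stretch of the path in which the bonds change. How high is it? The calculation gives an 11.0 kcal/mol barrier at B3LYP-D3(BJ)/def2-SVP in the gas phase, in electronic energy, above the complex of the two partners. Right beside it stands an 11.1 kcal/mol barrier at ωB97M-V/def2-TZVP//B3LYP-D3(BJ)/def2-SVP in the gas phase, in electronic energy, above the complex of the two partners. Is that early or late? Early or late is judged here by the bond orders: on average the three forming and breaking bonds have come 30% of their way at the transition state (early under 40%, late over 60%), which makes it early; the place on the way, in per cent of the stretch, is a second measure.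

What about the two bonds to H4 at that saddle point? At the transition state, O8-H4 and O4-H4 are about equally far along. Do O8-H4 and O4-H4 change together or one after the other? Along the path O8-H4 and O4-H4 change together. Where does C7-O4 reach the midpoint of its change? C7-O4 reaches half of its change at 44% of the stretch of the path in which the bonds change. The path runs in one stage.

Now look at O4-H4 and O8-H4 once more, and at C7-O4 with them. Along the computed path, the point at 74% of the stretch of the path in which the bonds change has an electronic energy at B3LYP-D3(BJ)/def2-SVP in the gas phase of 8.9 kcal/mol below the complex of the two partners, with 1.65 Å for C7-O4 (bond order 0.77), 1.00 Å for O8-H4 (0.74), 1.64 Å for O4-H4 (0.12). At 74% of that stretch the path is not yet at its end: the energy there lies 15.4 kcal/mol above the minimum at the product end of the path. The step has a reaction energy of -24.3 kcal/mol at B3LYP-D3(BJ)/def2-SVP in the gas phase, in electronic energy, between the minima at the two ends of the path.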